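What actually sits on the reacting atoms? Before trusting any account of this reaction, read the drawing of the chloro member: `O=[C:4]=[C:1](F)F.Cl[C:3]#[CH:9]>>O=[C:4]1[C:1](F)(F)[C:3](Cl)=[CH:9]1`. In the ketene `O=[C:4]=[C:1](F)F`, C1 carries two fluorine atoms and C4 carries the oxygen, and these two carbons are joined by a double bond. In the alkyne `[CH:9]#[C:3]Cl`, C9 carries a hydrogen and C3 carries the chlorine. Two bonds form, C1-C3 and C4-C9. C1-C4 drops to a single bond, and the triple bond C9-C3 is drawn double on the product side. The product `O=C1C=C(Cl)C1(F)F` contains a four-membered ring.

What differs between the members? One position, the group on C3. The other three alkynes are `[CH:9]#[C:3]C(F)(F)F`, `[CH:9]#[C:3][Si](C)(C)C` and `[CH:9]#[C:3]C(C)(C)C`, and the ketene partner is the same throughout. Sorted by the atom bound to C3, the chloro member puts a halogen there, the trimethylsilyl member a silicon, and the trifluoromethyl and tert-butyl members a carbon. Those two carbon groups differ one atom further out: three fluorines in the trifluoromethyl group, three methyl groups in the tert-butyl group. The trimethylsilyl group has three methyl groups as well, on its silicon.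

What should such a change do to the climb? The forecaster reasoned that the alkyne would act as the nucleophile, with C9 attacking C4. It reasoned that positive charge would then gather at C3. The barrier should therefore depend on how well the group on C3 steadies an electron-poor carbon and on how electron-rich the triple bond is. The forecaster expected the tert-butyl group to donate electrons and to steady C3 the most. The trimethylsilyl group was thought to donate too but to steady a cationic carbon less well than a tertiary alkyl group. The chloro group should pull electron density out of the triple bond, and its lone pairs should give some relief at C3. The trifluoromethyl group should withdraw strongly with no compensating donation. The forecaster expected that the barriers would rise from tert-butyl through trimethylsilyl and chloro to trifluoromethyl.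

A sceptic wants the convention settled before any figure: barriers are counted from the separated molecules; unless something else is named they are given in electronic energy, in the gas phase, at ωB97M-V/def2-TZVP//B3LYP-D3(BJ)/def2-SVP. And the four climbs? The blind forecast that the barriers would rise in the order the tert-butyl member, the trimethylsilyl member, the chloro member and the trifluoromethyl member holds as far as the calculation tells them apart: in rising order of the barrier in electronic energy above the separated molecules at ωB97M-V/def2-TZVP//B3LYP-D3(BJ)/def2-SVP in the gas phase: the tert-butyl member, 4.6 kcal/mol, and the trimethylsilyl member, 4.7 kcal/mol, about the same; the chloro member, 10.9 kcal/mol; the trifluoromethyl member, 13.8 kcal/mol. The width of the series comes to a range of 9.2 kcal/mol between the lowest and the highest value of the barrier in electronic energy above the separated molecules at ωB97M-V/def2-TZVP//B3LYP-D3(BJ)/def2-SVP in the gas phase in the series. Does that width hang on the functional? The companion figure is a range of 8.6 kcal/mol between the lowest and the highest value of the barrier in electronic energy above the separated molecules at B3LYP-D3(BJ)/def2-SVP in the gas phase in the series.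

What does each ring closure give back? In rising order of the reaction energy in electronic energy between the separate, relaxed molecules of the two sides at ωB97M-V/def2-TZVP//B3LYP-D3(BJ)/def2-SVP in the gas phase: the chloro member, -78.0 kcal/mol; the tert-butyl member, -74.8 kcal/mol; the trifluoromethyl member, -73.0 kcal/mol; the trimethylsilyl member, -66.9 kcal/mol. Does the reaction energy go along with the barrier here? Among the four members, in three of the five pairs that differ in both, the lower barrier in electronic energy above the separated molecules at ωB97M-V/def2-TZVP//B3LYP-D3(BJ)/def2-SVP in the gas phase goes with the higher reaction energy between the separate, relaxed molecules of the two sides, in the other two with the lower: the two do not go one way together.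

Next comes the geometry of the transition state. The bond to ask about is C1-C3, the one that reaches the carbon bearing the varied group. In rising order of the length of C1-C3 at the transition state: the trifluoromethyl member, 2.76 Å, and the trimethylsilyl member, 2.76 Å, about the same; the tert-butyl member, 2.82 Å; the chloro member, 2.90 Å. Does the C1-C3 distance go along with the barrier here? Among the four members, in two of the four pairs that differ in both, the lower barrier in electronic energy above the separated molecules at ωB97M-V/def2-TZVP//B3LYP-D3(BJ)/def2-SVP in the gas phase goes with the shorter C1-C3 distance at the transition state, in the other two with the longer: the two do not go one way together; in one further pair the barrier differs though that distance does not.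

The other new bond is C4-C9. Does its length vary from member to member? The optimised structures have C4-C9 measuring 1.99 Å at the transition state of the trimethylsilyl member and C4-C9 measuring 1.96 Å at the transition state of the tert-butyl member. The remaining two have C4-C9 measuring 1.96 Å at the transition state of the chloro member and C4-C9 measuring 1.96 Å at the transition state of the trifluoromethyl member.

A distance is still an indirect measure, and a sceptic wants the bonding itself. For that, the bond orders are of Wiberg's kind, in the IAO basis, at B3LYP-D3(BJ)/def2-SVP. Take the chloro structure: C1-C3 stands at 8% of its change in bond order at the transition state of the chloro member, and C4-C9 stands at 35% of its change in bond order. The trifluoromethyl structure comes next: C1-C3 stands at 11% of its change in bond order at the transition state of the trifluoromethyl member, and C4-C9 stands at 35% of its change in bond order. With silicon on C3, C1-C3 stands at 9% of its change in bond order at the transition state of the trimethylsilyl member, and C4-C9 stands at 32% of its change in bond order. For the tert-butyl group, C1-C3 stands at 8% of its change in bond order at the transition state of the tert-butyl member, and C4-C9 stands at 33% of its change in bond order. Where on the path do these four saddle points stand? The transition state is early in all four members.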